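Looking at the ring `[H]/N=[C:9]1\[N:8]=[C:7](N)[N:3]=[C:2]1C`, the forecaster thought at once of a five-membered ring that should split into a small stable piece and a three-atom remainder. Let us put the drawing on the board so we all see what is at stake. The reactant is a ring of five atoms, with a methyl group on C2, an amino group on C7 and an exocyclic imine on C9. On the product side we have `C[C:2]#[N:3]`, which keeps C2 and N3, and `N=[C:9]=[N:8][C-:7]=[NH2+]`, which keeps C9, N8 and C7. Between the two drawings C7-N3 breaks and C9-C2 breaks. In the product C2-N3 is drawn as a triple bond, C7-N8 drops to a single bond, the bond from C7 to the amino nitrogen rises to a double bond, and C9 sits between two double bonds.

Now the forecast. The forecaster reasoned that the reactant is a conjugated and fairly stable ring. It reasoned that one product is a very stable nitrile, while the other would be a high-energy carbene-like fragment that the amino group should steady only in part. From that the forecaster expected a strongly energy-demanding step. The forecaster argued that the barrier should sit above that cost, since the back addition of the fragment to the nitrile would still ask for something. With such a costly step, the forecaster concluded that the transition state should look like the separated fragments, so it expected a late one with both breaking bonds greatly stretched. On the two lengths, the forecaster thought that the stretches need not be equal. It reasoned that the nitrile nitrogen would leave the carbene centre readily once the amino group donates, so the carbon-carbon bond should be somewhat less stretched than the carbon-nitrogen bond. The forecaster expected the difference between them to stay moderate.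

Bond orders (Wiberg, IAO basis) and IAO charges are ours, at B3LYP-D3(BJ)/def2-SVP on the geometries of the RGD1 data set. The saddle point and the energies are that set's own: electronic energies at B3LYP-D3/TZVP in the gas phase, each side as the set optimised it, each molecule on its own. The set assigned the saddle point to this reaction with a trained classifier, and it reports no path followed from it at a DFT level.

We begin with the geometry, and with the carbon-nitrogen bond of the ring. The optimised saddle point has C7-N3 at 2.44 Å at the transition state. For that distance, the forecast of 2.25 Å for C7-N3 is 0.19 Å shorter than the calculated value. Next to it on the board is the carbon-carbon bond, and here we find C9-C2 at 2.26 Å. The forecast of 2.15 Å for C9-C2 is 0.11 Å shorter than the calculated value and counts as a hit.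

What is left of these two bonds in terms of bond order? We read that the bond order of C7-N3 at the transition state, 0.21, and that of C9-C2, 0.23, are about the same. The bonds that stay in the fragments are worth a glance as well: the nitrile piece shows a C2-N3 bond order of 2.61 at the transition state, and the three-atom piece shows a C9-N8 bond order of 1.53. On how far each breaking bond has come: C7-N3 has made 80% of its change in bond order, and C9-C2 has made 76% of its change in bond order. As one figure for the pair, the two breaking bonds have made 78% of their change in bond order on average. That brings us to the place of the saddle point between the two sides: the blind forecast that the transition state would be late holds: the saddle point is late.

Now the energies, which we kept for the end. Comparing the two sides, the calculation gives a reaction energy that comes to 54.2 kcal/mol. For the way back, fragment plus nitrile closing the ring, there is a reverse barrier of 20.9 kcal/mol above the separate products. In the forward direction the ring faces a 75.1 kcal/mol barrier above the reactant. On that height, the blind forecast of 85.0 kcal/mol for the barrier lies 9.9 kcal/mol over the calculated value.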